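I start with the drawing: `COC[N+:5]([B-:9](F)(F)[CH2:3][CH:8]=[CH2:2])=[CH2:7]>>COC[N:5]([B:9](F)F)[CH2:7][CH2:2][CH:8]=[CH2:3]`. Boron B9 carries two fluorines, the nitrogen N5 and an allyl chain attached through C3. In that chain C3 is joined to C8, and C8 is double-bonded to the end carbon C2. The nitrogen N5 carries a methoxymethyl group and is double-bonded to C7, a methylene end. N5 bears a formal plus charge and B9 a formal minus charge. Across the arrow, C2-C7 forms and C3-B9 breaks. C8-C3 rises to a double bond, while C2-C8 and N5-C7 each drop to a single bond. The product side shows no formal charges.

As drawn, from left to right, this step is a transfer of the allyl group from boron to the imine carbon within the adduct of an allylborane with an imine, over a ring of six, giving an aminoborane.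

As a synthetic chemist I like one number for a barrier, yet one saddle point can be quoted as several numbers, all correct. How high is the climb from the adduct to the saddle point? How far does that figure move when the same structures are scored by another method? And where does the step end in energy?

Some ground rules come before any figure: unless something else is named, an energy here is an electronic energy at ωB97M-V/def2-TZVP on geometries from B3LYP-D3(BJ)/def2-SVP in the gas phase and a barrier is counted from the reactant at its lowest located minimum. For this step the calculation arrives at a 7.5 kcal/mol barrier at ωB97M-V/def2-TZVP//B3LYP-D3(BJ)/def2-SVP in the gas phase, in electronic energy, above the reactant at its lowest located minimum. At the saddle point the reacting atoms form a ring of six, in a chair.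

Now the structures stay as they are, and only the method that scores them changes. With the saddle point and the minima on both sides kept as optimised at B3LYP-D3(BJ)/def2-SVP, the barrier in electronic energy above the reactant at its lowest located minimum in the gas phase comes to 4.5 kcal/mol at B3LYP-D3(BJ)/def2-SVP, 5.4 kcal/mol at B3LYP/6-31G(d), 2.9 kcal/mol at PBE0-D3(BJ)/def2-SVP and 7.5 kcal/mol at ωB97M-V/def2-TZVP. Two shifts go with that list. With B3LYP-D3(BJ)/def2-SVP as the reference, B3LYP/6-31G(d)//B3LYP-D3(BJ)/def2-SVP moves the barrier, counted from the reactant at its lowest located minimum, by no more than 0.9 kcal/mol, in electronic energy in the gas phase: the two values count as about the same. Next, with B3LYP-D3(BJ)/def2-SVP as the reference, PBE0-D3(BJ)/def2-SVP//B3LYP-D3(BJ)/def2-SVP gives a barrier, counted from the reactant at its lowest located minimum, that is 1.6 kcal/mol lower, in electronic energy in the gas phase.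

Where does the step lead? The calculation reports a reaction energy of -26.4 kcal/mol at B3LYP-D3(BJ)/def2-SVP in the gas phase, in electronic energy, between the minima at the two ends of the path. The step has a reaction energy of -27.4 kcal/mol at ωB97M-V/def2-TZVP//B3LYP-D3(BJ)/def2-SVP in the gas phase, in electronic energy, between the minima at the two ends of the path.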